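`C[Si:9](C)(C)[N:3](c1cccc(Cl)c1)[CH:1]=[O:6]`

Three groups sit on the nitrogen N3 of the reactant in `C[Si:9](C)(C)[N:3](c1cccc(Cl)c1)[CH:1]=[O:6]>>C[Si:9](C)(C)[O:6]/[CH:1]=[N:3]/c1cccc(Cl)c1`: a trimethylsilyl group, bound through Si9; a phenyl ring that bears a chlorine at a meta position; and a formyl group, whose carbon C1 carries one hydrogen and a double bond to O6. The reactant is a formamide with no hydrogen on its nitrogen. Silicon has three methyl groups as its other substituents, and these are the groups next to the atom that moves. The chlorine stands on the ring, away from the four atoms that take part in the drawn change: Si9, N3, C1 and O6. O6 has no substituent in the reactant beyond its bond to C1. The silyl group moves from nitrogen to oxygen across the N3-C1-O6 unit: Si9-N3 breaks and Si9-O6 forms, while C1-O6 drops to a single bond and N3-C1 rises to a double bond. The product is a silyl imidate, in which O6 now bears the silyl group and N3 carries the aryl ring on the new carbon-nitrogen double bond.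

This reaction's class has a card (a summary in numbers, counted over reactions of one class), which rests on 31 reactions of our own computing; each is, as drawn, a 1,3-shift of a silyl group from nitrogen to oxygen; without exception they start from a carboxamide with a silyl group on nitrogen; they have 12 to 18 non-hydrogen atoms in all. Measured from the minimum at the reactant end of the path, every barrier here is an electronic energy at ωB97M-V/def2-TZVP//B3LYP-D3(BJ)/def2-SVP in the gas phase. The card's barriers: median 18.5 kcal/mol; eight in ten from 12.9 kcal/mol to 20.1 kcal/mol. Tried on its own members, each left out in turn, the median of the others misses the calculated barrier by 2.6 kcal/mol on the mean; 55% of these estimates lie within two kcal/mol. Estimated from the other members alone, this reaction's barrier is 18.3 kcal/mol. This reaction's barrier from the calculation itself is 18.6 kcal/mol. The range of eight in ten of the card's barriers has this one inside it. The estimate is 0.3 kcal/mol too low; this miss is smaller than the card's mean error, 2.6 kcal/mol. At the saddle point, Si9-O6 spans 1.99 Å to 2.06 Å over the card's middle eight tenths, is estimated at 2.04 Å and calculated at 2.05 Å; Si9-N3 spans 2.02 Å to 2.11 Å over the card's middle eight tenths, is estimated at 2.08 Å and calculated at 2.09 Å.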